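Exam question: in the step `O=[N+]([O-])c1cccc(/[CH:8]=[CH:4]/[O:2][CH2:7][CH:1]=[CH2:5])c1>>O=[N+]([O-])c1cccc([C@H:8]([CH2:5][CH:1]=[CH2:7])[CH:4]=[O:2])c1`, how high is the barrier, how long are the bond that forms and the bond that breaks at the transition state, and where on the path does that transition state stand?

The forecaster thought at once of a single cyclic array of six atoms. As drawn, from left to right, this step is a Claisen-type [3,3]-sigmatropic rearrangement of an allyl vinyl or allyl aryl ether, sulfide or amine.

The structures can be read as drawn. O2 is bonded to C4 and to C7. C4 carries a double bond to C8, and C8 carries the aryl ring with its nitro group in the meta position. C7 is joined to C1, and C1 carries a double bond to the terminal carbon C5. The chain C8, C4, O2, C7, C1, C5 holds six atoms, and its two ends are the carbons that must join. C8-C5 forms as the new bond and O2-C7 breaks. C4-O2 rises to a double bond and C8-C4 drops to a single bond, and the product carries an aldehyde group on C8. On the allyl side C7-C1 rises to a double bond and C1-C5 drops to a single bond.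

The forecaster reasoned that the aryl ring should conjugate with the C8-C4 double bond in the reactant. It reasoned that part of this stabilization would be lost on the way to the transition state, which should push the barrier up. The forecaster argued that the same ring could also spread the partial radical or negative character that might develop on C8. The forecaster thought that the meta nitro group should help this spreading through its inductive effect. The forecaster expected the two effects to nearly cancel. The barrier should then lie close to that of an allyl vinyl ether without these groups.

For the geometry, the forecaster reasoned that the breaking bond would run ahead of the forming bond. It thought the carbon-oxygen bond weak and expected O2 to gain carbonyl character at an early point. The forecaster reasoned that the aryl group on C8 should favour a loose arrangement at that carbon and lengthen the forming bond further. The forecaster concluded that the transition state would sit in the middle of the path, with the breaking bond further along than the forming bond.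

For the energies, the setting, unless another is named: enthalpy, ωB97M-V/def2-TZVP//B3LYP-D3(BJ)/def2-SVP, the gas phase, with a barrier measured from the minimum at the reactant end of the path. The step comes with a reaction energy of -15.0 kcal/mol between the minima at the two ends of the path, in enthalpy at ωB97M-V/def2-TZVP//B3LYP-D3(BJ)/def2-SVP in the gas phase. The calculation gives a barrier that comes to 29.2 kcal/mol above the minimum at the reactant end of the path, in enthalpy at ωB97M-V/def2-TZVP//B3LYP-D3(BJ)/def2-SVP in the gas phase. The blind forecast of 29.0 kcal/mol for the barrier in enthalpy above the minimum at the reactant end of the path at ωB97M-V/def2-TZVP//B3LYP-D3(BJ)/def2-SVP in the gas phase proved 0.2 kcal/mol too low, which counts as a hit.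

Now the bond that breaks. The computed path opens with O2-C7 measuring 1.43 Å at the reactant end of the path and then passes through O2-C7 measuring 1.97 Å at the transition state. The forecast of 1.93 Å for O2-C7 proved 0.04 Å too short, which counts as a hit.

The new bond closes at the other end of the chain. The optimised structures show C8-C5 measuring 1.54 Å at the product end of the path and C8-C5 measuring 2.38 Å at the transition state. The forecast of 2.30 Å for C8-C5 proved 0.08 Å too short, which counts as a hit.

The six reacting atoms form a ring in the chair shape at the transition state. The path runs in one stage, with a single imaginary frequency of 393i cm-1. Of the stretching of the two forming and breaking bonds in the imaginary mode, O2-C7 makes up 60%.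

How far the bonds have come is the remaining question, and the bond orders are of Wiberg's kind, in the IAO basis and the charges are IAO charges, at B3LYP-D3(BJ)/def2-SVP. The forming and breaking bonds show a bond order of 0.28 for C8-C5 at the transition state and a bond order of 0.39 for O2-C7. On the vinyl side the calculation has a bond order of 1.44 for C4-O2 and a bond order of 1.42 for C8-C4. On the allyl side come a bond order of 1.40 for C7-C1 and a bond order of 1.55 for C1-C5. C8-C5 has covered 28% of the way to its product bond order, and O2-C7 has covered 58% of the way to its product bond order. On average the two forming and breaking bonds stand at 43% of their change in bond order. The blind forecast that the transition state would be central holds: the transition state is central.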